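`[CH:7]#[N+:3][NH-:6].CCO[C:8](C)=[CH2:9]`

How far along its path does the saddle point of this step lie, and where does that place the step among others of its class?

At the saddle point the bonds change in a ring of five reacting atoms, C7, N3, N6, C8 and C9, and the reaction as drawn is `[CH:7]#[N+:3][NH-:6].CCO[C:8](C)=[CH2:9]>>CCO[C@@:8]1(C)[NH:6][N:3]=[CH:7][CH2:9]1`. One partner is `[CH:7]#[N+:3][NH-:6]`, a chain of three heavy atoms. C7 carries one hydrogen and is joined by a triple bond to N3, N3 is joined by a single bond to N6, and N6 carries one hydrogen. The drawing puts a formal positive charge on N3 and a formal negative charge on N6, and N3 bears no group of its own. The other partner is `[CH2:9]=[C:8](C)OCC`, an alkene with a double bond between C8 and C9. C9 is a methylene end with two hydrogens. C8 carries a methyl group and an ethoxy group, and the oxygen of the ethoxy group is bonded directly to C8. The product is `CCO[C@:8]1(C)[CH2:9][CH:7]=[N:3][NH:6]1`, which has a five-membered ring made up of C8, N6, N3, C7 and C9 and has no formal charges.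

As drawn, from left to right, this step is a 1,3-dipolar cycloaddition of a nitrile imine to an alkene.

Two bonds form in this step. C7-C9 is a new bond that joins the carbon end of the nitrile imine to the methylene end of the alkene. N6-C8 is the other new bond, and it joins the nitrogen end of the nitrile imine to the carbon that carries the methyl and ethoxy groups. C7-N3 drops to a double bond, and C9-C8 drops to a single bond. N3-N6 is drawn as a single bond on both sides of the arrow. All five reacting atoms stay linked in the product, and no hydrogen moves: C7 keeps its hydrogen, N6 keeps its hydrogen, and C9 keeps its two. In the product, C8 carries four different substituents, namely the methyl group, the ethoxy group, N6 and C9, and it is drawn with one defined configuration.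

How far a bond has come means the share that it has made of its change in Wiberg bond order between the path's two ends; energies are electronic, at B3LYP-D3(BJ)/def2-SVP, in the gas phase, counted from the complex of the two partners.

The step has a barrier of 14.1 kcal/mol and a reaction energy of -54.5 kcal/mol.

The saddle point in numbers: C7-C9 2.19 Å (bond order 0.31) and N6-C8 2.71 Å (bond order 0.12).

There the two forming bonds have come 21% of their way on the mean; in its class, 273 steps computed alike, the median is 23% and eight of ten lie between 19% and 26%: this step lies inside that span.

Halved at the median of their reaction energies, -56.0 kcal/mol, these steps show a median of 22% at the saddle points of the more downhill half and of 25% in the other half: in this class the bonds have come less far at the saddle points of the more downhill steps; this step is of the less downhill half.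

Beside two other classes computed alike, from the most downhill on, each with its median reaction energy and the median of how far the bonds have come at its saddle points: this step's class, 273 steps: -56.0 kcal/mol, 23%; a hetero-Diels-Alder reaction of a diene with a heterodienophile, 614 steps: -15.4 kcal/mol, 43%; a loss of carbon dioxide from a 1,3,4-oxathiazol-2-one to a nitrile sulfide, 44 steps: +8.6 kcal/mol, 62%.

In this step's class the bonds have come within 4 points of the class's median in eight of ten or more of the steps: so much to allow for on a next step of the class; less far the more downhill that next step is.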